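`C[B:8](C)[C@H:6]1[CH:1]=[CH:3][CH:7]=[C:9]1c1ccc(C#N)cc1>>C[B:8](C)[C@@H:1]1[CH:6]=[C:9](c2ccc(C#N)cc2)[CH:7]=[CH:3]1`

`C[B:8](C)[C@H:6]1[CH:1]=[CH:3][CH:7]=[C:9]1C1CC1>>C[B:8](C)[C@@H:1]1[CH:6]=[C:9](C2CC2)[CH:7]=[CH:3]1`

Read from left to right, both reactions drawn here are of one class: each is a [1,5]-sigmatropic shift of a boryl group around a cyclopentadiene ring.

The single change between the two drawings is the group on C9: the 4-cyanophenyl member carries a benzene ring with a cyano group para to its link to C9, and the cyclopropyl member carries a three-membered carbon ring at that spot. Everything else is common to both. Each reactant is built on a cyclopentadiene, a ring of five carbons. A dimethylboryl group stands on the ring carbon C6, which also holds a hydrogen. Around the ring, C6 is bonded to C1 and to C9, C1 is double-bonded to C3, C3 is joined to C7, and C7 is double-bonded to C9. In both members the boron, B8, passes to the neighbouring ring carbon: B8-C1 forms and B8-C6 breaks. The double bonds of the ring shift in the same step. C6-C9 rises to a double bond and C3-C7 rises to a double bond; C1-C3 drops to a single bond and C7-C9 drops to a single bond. The varied group stays on C9 throughout. C9 has no bond to boron in either drawing, but it is bonded directly to C6, the carbon that parts with the boron, and C6 stands between it and C1, the carbon that receives the boron. Each product is again a cyclopentadiene, now with the boryl group and a hydrogen on C1, and with the 4-cyanophenyl or cyclopropyl group on C9, which is double-bonded to C6.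

All barriers here come from one level, B3LYP-D3(BJ)/def2-SVP, in the gas phase; each structure is optimised at B3LYP-D3(BJ)/def2-SVP, and the harmonic frequencies are computed on it at the same level; a barrier means, for both members, the height above the reactant at its lowest located minimum; which barrier is the lower is said only for gaps over 1.0 kcal/mol; 298.15 K and 1 atm, ideal gas, are the conditions of the free energies.

In electronic energy the calculation gives 5.3 kcal/mol for the 4-cyanophenyl member and 3.6 kcal/mol for the cyclopropyl member; between the two lies a gap of 1.7 kcal/mol, the cyclopropyl member being the lower.

For the 4-cyanophenyl member the barrier in free energy is 6.3 kcal/mol, for the cyclopropyl member it is 4.2 kcal/mol: the two lie 2.1 kcal/mol apart, and the cyclopropyl member has the lower barrier.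

The change from electronic energy to free energy moves the 4-cyanophenyl member's barrier by +1.0 kcal/mol and the cyclopropyl member's by +0.6 kcal/mol; taken as the cyclopropyl member's barrier less the 4-cyanophenyl member's, the gap is -1.7 kcal/mol in electronic energy and -2.1 kcal/mol in free energy, a move of 0.4 kcal/mol.

With 71 pairs of 53 reactions of this class counted, the sizes of the moves have these medians: 0.6 kcal/mol for a barrier, 0.3 kcal/mol for a gap; for eight of ten gaps the move is 0.7 kcal/mol or less; the order that is called in electronic energy, in 45 pairs, stands in free energy in 36, is turned round in none and is too close to call in 9; the count takes in this pair too.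

With a further pair of the class in view, the gap in free energy is estimated as the gap in electronic energy, plus or minus 0.7 kcal/mol in eight cases of ten; a barrier by itself moves by 0.6 kcal/mol in the median, at least twice as far as a gap (0.3 kcal/mol); these numbers are on the change of the kind of energy alone, not on how true the harmonic treatment is.

Here the gap moves by 0.4 kcal/mol, which is within the allowance of 0.7 kcal/mol; and the order stands: the lower barrier is the cyclopropyl member's in electronic energy and in free energy.

How often such an estimate holds was counted on some computed cases of the class; for further cases it may hold less often.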